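Question: how does the five-membered ring of `C=C1CC=C(O)C1=O` contract to `C=C1CC1C(O)=C=O`, in what sequence do the bonds change, where does the saddle point lie, and what does the passage cost?

Start with the groups as drawn in `C=[C:8]1C[CH:9]=[C:1](O)[C:3]1=[O:7]`. C8 is a ring carbon that carries a methylene group outside the ring. It is joined to the carbonyl carbon C3 on one side and to a ring methylene group on the other. C3 bears the oxygen O7 and is joined to C1, which carries the hydroxyl group. C1 is doubly bonded to C9, and C9 is joined to the same ring methylene group as C8. The product `C=[C:8]1C[CH:9]1[C:1](O)=[C:3]=[O:7]` has a three-membered ring made of C8, C9 and that methylene carbon, still with the methylene group on C8. On C9 hangs a chain of C1, C3 and O7.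

The bonds that must change can be read from this. C8-C9 forms, which closes the small ring. C3-C8 breaks, which opens the old ring. C1-C9 drops to a single bond. C3-C1 rises to a double bond, so C3 ends with two double bonds, one to C1 and one to O7.

What would one expect from the structures alone? The forecaster reasoned that a conjugated and relaxed ring is traded for a small ring and a cumulated chain. The product should therefore lie high, and the transition state should come late. The forecaster thought that C3-C8 must stretch considerably so that C8 could swing across to C9. The breaking bond was thus expected to run ahead of the forming one. The forecaster pictured the growing C8-C9 contact as supporting the migrating carbon all the way, so that a single passage with no resting place would result. The barrier was expected to be that of cutting an unactivated carbon-carbon single bond in a costly step.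

Now the path itself, with two conventions stated beforehand. For the energies, the level is B3LYP-D3(BJ)/def2-SVP in the gas phase and the energies are given in electronic energy, unless something else is named; a barrier is counted from the minimum at the reactant end of the path. For the bonds, by bond order is meant the Wiberg bond order in the IAO basis, by charge the IAO charge.

Look at the two ring bonds of C8 at the start of the stretch: 2% into the stretch of the path in which the bonds change, the electronic energy at B3LYP-D3(BJ)/def2-SVP in the gas phase stands at 41.1 kcal/mol above the minimum at the reactant end of the path; C8-C9 is 2.12 Å long (bond order 0.05), C3-C8 is 1.53 Å long (0.95).

The next thing to look at is the same pair of bonds at the top of the profile. There, 64% into that stretch the energy stands at 89.1 kcal/mol; C8-C9 is 1.59 Å long (bond order 0.74), C3-C8 is 1.89 Å long (0.47). Where does the saddle point lie? In the calculation, the transition state comes at 64% of the stretch of the path in which the bonds change.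

On its position, the blind forecast that the transition state would be late holds: judged by how far the bond changes have come, the transition state is late.

Which of the two bonds is further along there? In the computed structure, at the transition state, C8-C9 is further along than C3-C8. The midpoints of the two changes locate this on the path: C8-C9 reaches half of its change at 43% of the stretch of the path in which the bonds change, and C3-C8 reaches half of its change at 62% of that stretch. As for the sequence, the blind forecast that C3-C8 would change before C8-C9 along the path does not hold: along the path C8-C9 changes before C3-C8.

The forecast that the path would run in one stage holds: the path has a single stage.

How high is the passage? The path's own profile yields a barrier of 89.1 kcal/mol in electronic energy above the minimum at the reactant end of the path at B3LYP-D3(BJ)/def2-SVP in the gas phase. A single-point energy on the same geometries gives a barrier of 92.5 kcal/mol in electronic energy above the minimum at the reactant end of the path at ωB97M-V/def2-TZVP//B3LYP-D3(BJ)/def2-SVP in the gas phase. Regarding the height, the blind forecast of 50.0 kcal/mol for the barrier in electronic energy above the minimum at the reactant end of the path at B3LYP-D3(BJ)/def2-SVP in the gas phase was 39.1 kcal/mol too low.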